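`C/[CH:4]=[CH:7]/[C:8](O)=[C:9]=N`

One bond has to be made: C4-C9 forms, and it joins the two ends of the chain C4, C7, C8, C9. No bond of the drawn reactant breaks outright. Three others are redrawn. C7-C4 drops to a single bond, C8-C7 rises to a double bond, and C8-C9 drops to a single bond. The whole change reads `C/[CH:4]=[CH:7]/[C:8](O)=[C:9]=N>>[H]/N=[C:9]1\[C:8](O)=[CH:7][CH:4]1C`.

The open-chain reactant is `C/[CH:4]=[CH:7]/[C:8](O)=[C:9]=N`. C4 carries a methyl group and is doubly bonded to C7. C8 carries the hydroxyl group. C9 is doubly bonded both to C8 and to the terminal nitrogen. In the product `[H]/N=[C:9]1\[C:8](O)=[CH:7][CH:4]1C` these four carbons make up a ring of four members, the methyl group still stands on C4, the hydroxyl group still stands on C8, and the nitrogen remains doubly bonded to C9 outside the ring.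

At the saddle point the reacting atoms form a ring of four atoms, the same four carbons. That leaves several things open. Does the ring close in one go, or does the path rest somewhere on the way? How long is the new bond at the stations of the path? Where along the path does the energy reach its top, and how high is that top?

The question of the path's shape comes at the start, and here the path has a single stage.

Two conventions are needed to follow the closing contact. For the bonding, by bond order is meant the Wiberg bond order in the IAO basis. For the energies, what follows is electronic energy at B3LYP-D3(BJ)/def2-SVP in the gas phase wherever nothing else is named, with each barrier counted from the minimum at the reactant end of the path.

Now to the reactant side of the path. The thing to look at is the distance between the methyl-bearing C4 and the nitrogen-bearing C9, and what the molecule has paid in energy at that station. In the calculation, 26% into the stretch of the path in which the bonds change, the electronic energy at B3LYP-D3(BJ)/def2-SVP in the gas phase stands at 24.0 kcal/mol above the minimum at the reactant end of the path; C4-C9 is 2.31 Å long (bond order 0.25).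

Where is the top of the path? According to the computed path, the transition state lies at 43% of the stretch of the path in which the bonds change. On its character, judged by how far the bond changes have come, the transition state is central.

How high is it? The ring closure has a 27.1 kcal/mol barrier in electronic energy above the minimum at the reactant end of the path at B3LYP-D3(BJ)/def2-SVP in the gas phase. A single-point energy on the same geometries yields a 27.7 kcal/mol barrier in electronic energy above the minimum at the reactant end of the path at ωB97M-V/def2-TZVP//B3LYP-D3(BJ)/def2-SVP in the gas phase.

At which station has the new bond gone through the middle of its change? By the computed bond orders, C4-C9 is half changed at 49% of the stretch of the path in which the bonds change.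

What remains is the product side of the path. The ring atoms are the same four carbons, and the quantities to look at are again the length and bond order of the closing contact and the energy that is left. Close to the product end, 97% into the stretch of the path in which the bonds change, the electronic energy at B3LYP-D3(BJ)/def2-SVP in the gas phase stands at 5.6 kcal/mol above the minimum at the reactant end of the path; C4-C9 is 1.68 Å long (bond order 0.89).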